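`c1cc([C:8]([CH:9]=[C:3]=[O:10])=[O:1])ccn1.CO[C:5]#[CH:2]>>CO[c:5]1[o:1][c:8](-c2ccncc2)[cH:9][c:3](=[O:10])[cH:2]1`

`c1cc([C:8]([CH:9]=[C:3]=[O:10])=[O:1])ccn1.C[C:5]#[CH:2]>>C[c:5]1[o:1][c:8](-c2ccncc2)[cH:9][c:3](=[O:10])[cH:2]1`

The two reactions shown share their class: either one, taken from left to right as drawn, is a [4+2] cycloaddition of an alpha-oxoketene with an alkyne to a 4H-pyran-4-one.

Both the methoxy member and the methyl member have the same alpha-oxoketene on the left-hand side: a pyridine ring carries C8, C8 is double-bonded to O1 and singly bonded to C9, and C9 is double-bonded to C3, which also bears O10. Beside it stands a terminal alkyne, with a triple bond between C5 and C2 and a hydrogen on C2. The right-hand side of each reaction is one molecule, holding a six-membered ring of O1, C5, C2, C3, C9 and C8, with O10 as a carbonyl oxygen on C3 and the pyridine ring on C8. Two bonds form: O1-C5 and C3-C2. Every connection between atoms on the left-hand side is still present on the right-hand side, so none is gone. Within the ring, O1-C8 drops to a single bond, C9-C3 drops to a single bond, C8-C9 rises to a double bond, and C5-C2 is a double bond in place of the triple bond. The one changed group sits on C5. In the methoxy member, C5 bears a methoxy group, attached through its oxygen; in the methyl member, C5 bears a methyl group. On the left-hand side that group stands on an alkyne carbon, and on the right-hand side on the ring carbon bonded to O1 and C2, so on both sides it sits directly on an atom whose bonds change.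

Right-hand side less left-hand side, taken between the separate, relaxed molecules of the two sides: that is either member's reaction energy; neither the kind of energy nor the level changes: each number is an electronic reaction energy at B3LYP-D3(BJ)/def2-SVP; reaction energies are ranked with their signs, the more negative being the lower, and not ranked at 1.0 kcal/mol or less apart; structures are not part of the comparison: reactants and products are the gas-phase ones in both media. In the gas phase the methoxy member shows a reaction energy of -76.5 kcal/mol, the methyl member one of -64.2 kcal/mol: a difference of 12.3 kcal/mol, and the methoxy member lies lower. The methoxy member's reaction energy in a conductor-like polarizable continuum model of acetonitrile amounts to -76.1 kcal/mol, the methyl member's to -63.8 kcal/mol; the two differ by 12.3 kcal/mol, with the methoxy member the lower. The difference, the methyl member's reaction energy less the methoxy member's, is itself a reaction energy: that of a formal exchange, the methyl member's reaction run forwards and the methoxy member's run backwards. The methoxy member's reaction energy shifts by +0.4 kcal/mol between the gas phase and the conductor-like model of acetonitrile; the methyl member's shifts by +0.4 kcal/mol; the difference is +12.3 kcal/mol both times: unchanged to the tenth. Within the class (333 counted pairs from 229 reactions), the median shift of a reaction energy is 0.9 kcal/mol in size, the median change of a difference 0.4 kcal/mol; eight in ten differences change by 1.1 kcal/mol or less; a lower member is named in the gas phase in 217 pairs; in the conductor-like model of acetonitrile that member stays lower in 196, gives way in 1, and the call is too close in 20; that count includes this pair. On a further pair from this class, estimate the difference in the conductor-like model of acetonitrile by the one in the gas phase; eight times out of ten the two lie within 1.1 kcal/mol; the lower member stays the lower in 196 of 217 pairs that can be ranked; for a single reaction energy the median shift is 0.9 kcal/mol, two times the difference's 0.4 kcal/mol or more; what is measured is the change of medium, not the error of the continuum model. The rule holds exactly here: the difference is the same to the tenth at both settings; and the methoxy member keeps the lower reaction energy from the gas phase to the conductor-like model of acetonitrile.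

How often such an estimate holds was counted on some computed cases of the class; for further cases it may hold less often.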